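Let us start with what sits around the reacting atoms in `COC[C@]1(C(=O)OC)C[C@H:3]2[CH:8]=[N:7][C@@H:9]1[N:4]=[N:6]2>>COC[C@]1(C(=O)OC)C[CH:3]=[CH:8][N:7]=[CH:9]1.[N:6]#[N:4]`. C9 carries N4 and N7 and is joined to the ring carbon that bears the ester group and the methoxymethyl arm. C3 carries N6 and C8 and is joined to a methylene. N4 and N6 form the azo bridge between C3 and C9, and C8 and N7 share the imine double bond. The step drawn here, read from left to right, is a retro-Diels-Alder loss of dinitrogen from the bicyclic adduct of an azine and an alkene. Two bonds break, C3-N6 and N4-C9, and N6 and N4 leave as dinitrogen, with N4-N6 rising to a triple bond. The six atoms left behind stay in one ring, in which C3-C8 rises to a double bond, N7-C8 drops to a single bond and C9-N7 rises to a double bond.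

What would we say from the drawing alone? The forecaster argued that a diradical or zwitterion at the bridgeheads would be far less stable than a pericyclic route; it expected a single stage through one transition state. The forecaster reasoned that the ordinary carbon-nitrogen single bonds of a rigid cage would resist breaking, and it reasoned that the drive to form dinitrogen would lower the barrier beneath that of an all-carbon cage. The forecaster judged that so strongly exothermic a step should have an early transition state. The forecaster reasoned that the lone pair on N7 could donate into C9 as N4-C9 lengthened. It argued that C3 would have weaker support from its neighbours. It expected N4-C9 to run ahead of C3-N6.

Two conventions go on the board before we walk the path. Unless something else is named, an energy here is an electronic energy at B3LYP-D3(BJ)/def2-SVP in the gas phase, and a barrier is counted from the minimum at the reactant end of the path. The charges are IAO charges and the bond orders are of Wiberg's kind, in the IAO basis.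

The bonds to watch are C3-N6 and N4-C9. 26% into the stretch of the path in which the bonds change, the electronic energy at B3LYP-D3(BJ)/def2-SVP in the gas phase stands at 8.3 kcal/mol above the minimum at the reactant end of the path; C3-N6 is 1.85 Å long (bond order 0.57), N4-C9 is 1.79 Å long (0.60). Where does the transition state lie? The transition state comes at 28% of the stretch of the path in which the bonds change. As for its position, the blind forecast that the transition state would be early holds: judged by how far the bond changes have come, the transition state is early.

Do C3-N6 and N4-C9 change together or one after the other? At the transition state, C3-N6 and N4-C9 are about equally far along. C3-N6 reaches half of its change at 33% of the stretch of the path in which the bonds change, and N4-C9 reaches half of its change at 35% of that stretch. On the sequence: the blind forecast that N4-C9 would change before C3-N6 along the path stays open: the calculation does not settle it. The forecast that the path would run in one stage holds: along the path the bonds change in one stage.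

How high is the climb? The calculation gives a barrier in electronic energy above the minimum at the reactant end of the path at ωB97M-V/def2-TZVP//B3LYP-D3(BJ)/def2-SVP in the gas phase that comes to 11.9 kcal/mol. Beside it stands a barrier in electronic energy above the minimum at the reactant end of the path at B3LYP-D3(BJ)/def2-SVP in the gas phase that comes to 8.3 kcal/mol. The blind forecast of 28.0 kcal/mol for the barrier in electronic energy above the minimum at the reactant end of the path at B3LYP-D3(BJ)/def2-SVP in the gas phase was 19.7 kcal/mol too high.

We come back to C3-N6 and N4-C9 at a second point of the path. 52% into the stretch of the path in which the bonds change, the electronic energy at B3LYP-D3(BJ)/def2-SVP in the gas phase stands at 0.0 kcal/mol above the minimum at the reactant end of the path; C3-N6 is 2.12 Å long (bond order 0.24), N4-C9 is 2.05 Å long (0.26). At 52% of that stretch the path is not yet at its end: the energy there lies 31.4 kcal/mol above the minimum at the product end of the path. The step has a reaction energy of -31.4 kcal/mol in electronic energy between the minima at the two ends of the path at B3LYP-D3(BJ)/def2-SVP in the gas phase.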